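Start with what the drawing shows. In `[CH2:6]=[C:9](C)CO` and `[CH2:6]=[C:9](C)[N+](=O)[O-]` the alkene carbon C9 carries a methyl group and one further group, hydroxymethyl in one member and nitro in the other, while C6 is an unsubstituted methylene end. The partner in both members is diazomethane, `[CH2:4]=[N+:1]=[N-:5]`. Two bonds must form, C4-C9 and N5-C6, and they close the five-membered rings of `C[C:9]1(CO)[CH2:4][N:1]=[N:5][CH2:6]1` and `C[C:9]1([N+](=O)[O-])[CH2:4][N:1]=[N:5][CH2:6]1`. The one change therefore sits directly on an atom that takes on a new bond, and C6 stands next to that atom.

What should such a swap do to the barrier? The forecaster reasoned that diazomethane would act as a nucleophilic dipole, with C4 attacking C9. It thought the hydroxymethyl group would do almost nothing electronically. The forecaster expected the nitro group to lower the empty orbital of the alkene sharply and, mistakenly, to make C9 strongly electrophilic, when in fact that group makes the far carbon, C6, the electrophilic end. It concluded that the nitro member would have the lower barrier, and it guessed a definite size for the gap.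

Energies are given in electronic energy at ωB97M-V/def2-TZVP//B3LYP-D3(BJ)/def2-SVP in the gas phase, unless something else is named, and a barrier is counted from the separated molecules. As to the order of the two barriers, the blind forecast that the nitro member would have the lower barrier holds: the barrier in electronic energy above the separated molecules at ωB97M-V/def2-TZVP//B3LYP-D3(BJ)/def2-SVP in the gas phase for the hydroxymethyl member, 18.2 kcal/mol, is higher than that for the nitro member, 13.1 kcal/mol. The blind forecast of 5.0 kcal/mol for the gap by which the nitro member would lie below the other, both barriers taken in electronic energy above the separated molecules at ωB97M-V/def2-TZVP//B3LYP-D3(BJ)/def2-SVP in the gas phase, came out 0.1 kcal/mol too small, which counts as a hit. From one member to the other, the barrier in electronic energy above the separated molecules at ωB97M-V/def2-TZVP//B3LYP-D3(BJ)/def2-SVP in the gas phase of the hydroxymethyl member lies 5.1 kcal/mol above that of the nitro member. A second pair of barriers can be set beside these: the barrier in electronic energy above the separated molecules at B3LYP-D3(BJ)/def2-SVP in the gas phase for the hydroxymethyl member, 14.4 kcal/mol, is higher than that for the nitro member, 9.6 kcal/mol.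

A barrier by itself leaves open what the two saddle points look like, so each has to be inspected. Where on the path do they stand? The transition state is early in both members. How is the progress of a bond to be judged? The bond orders are of Wiberg's kind, in the IAO basis, at B3LYP-D3(BJ)/def2-SVP.

The group stands on C9. The next bond to ask about is C4-C9. The optimised structures have lengths of 2.23 Å for C4-C9 and 2.31 Å for N5-C6 at the transition state of the hydroxymethyl member, beside lengths of 2.25 Å for C4-C9 and 2.17 Å for N5-C6 at the transition state of the nitro member. The two members are about the same in the C4-C9 distance and the mean share of their change in bond order that the two forming bonds have made, all at the transition state.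

Does one forming bond run ahead of the other within a member? At the transition state of the hydroxymethyl member, C4-C9 and N5-C6 are about equally far along, and N5-C6 and C4-C9 are about equally far along at the transition state of the nitro member. What number puts that evenness on a scale? The calculation adds a synchronicity of 0.93 at the transition state of the hydroxymethyl member and a synchronicity of 0.98 at the transition state of the nitro member.

Where does each step end? The reaction energy in electronic energy between the separate, relaxed molecules of the two sides at ωB97M-V/def2-TZVP//B3LYP-D3(BJ)/def2-SVP in the gas phase for the nitro member, -38.3 kcal/mol, and that for the hydroxymethyl member, -37.9 kcal/mol, are about the same.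

That leaves N5-C6, the bond at the methylene end. How do its two lengths compare? N5-C6 at the transition state of the nitro member, 2.17 Å, is shorter than that bond at the transition state of the hydroxymethyl member, 2.31 Å.

Does the N5-C6 distance at the transition state go along with the barrier in this pair?

In this pair the lower barrier in electronic energy above the separated molecules at ωB97M-V/def2-TZVP//B3LYP-D3(BJ)/def2-SVP in the gas phase goes with the shorter N5-C6 distance at the transition state.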